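Notes to self, the step as drawn: `C(CC[N:5]1C[C@@H](CN([C@@H]2c3ncccc3CCC2)CCCCN)NCC1)[CH2:7][Br:1]>>C(N([C@@H]1c2c(CCC1)cccn2)C[C@@H]1C[N+:5]2(CCN1)[CH2:7]CCC2)CCCN.[Br-:1]`.

The forecaster reasoned that two neutral functions would become a cation and an anion. It argued that this charge separation would be the main source of the barrier, since nothing would shelter the developing ions.

The drawing shows a ring closure in which an amine drives out bromide from its own chain.

The piperazine ring carries a four-carbon bromobutyl arm, and in the product that arm closes a five-membered ring spiro to the piperazine, on a cationic nitrogen. N5-C7 forms and C7-Br1 breaks in the same step.

The forecaster judged that several features should offset the penalty. The tertiary amine nitrogen N5 should be a good, polarizable nucleophile, and bromide should be a good leaving group. The primary carbon C7 should be open to attack, and closing a five-membered ring should be among the most favourable cyclizations. The piperazine ring amine and the primary aminobutyl chain could reach the departing bromide, and the forecaster expected only a partial benefit from that. The forecaster concluded that ring closure and this internal help should bring the barrier below that of an unassisted reaction of this type. For the transition state, the forecaster expected a strongly stretched carbon-bromine bond and a fairly advanced N5-C7 bond that would remain short of its final length.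

Now the calculation.

The origin of both energies and geometries is the neural network potential OrbMol v2.

Energies are gas-phase electronic energy, measured from the minimum at the start of the path, unless noted.

For the height of this step, the calculation returns a barrier that comes to 21.9 kcal/mol. The blind guess of 24.0 kcal/mol for the barrier turned out 2.1 kcal/mol too high. The ring closure itself carries a reaction energy of -5.6 kcal/mol between the minima at either end, where the products remain together as an ion pair. The path was traced from one initial conformer.

The bond orders are Wiberg values, computed with GFN2-xTB. The two reacting bonds show a bond order of 0.32 for N5-C7 at the transition state and a bond order of 0.56 for C7-Br1.

Turning to lengths, the breaking bond has C7-Br1 of length 1.96 Å at the path's start and C7-Br1 at 2.48 Å in the transition state. The forecast of 2.60 Å for C7-Br1 came out 0.12 Å too long. The forming bond has N5-C7 measuring 2.05 Å at the transition state. The forecast of 2.05 Å for N5-C7 came out right to the printed digit. The potential approximates ωB97M-V with def2-TZVPD.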